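You begin with the groups on and next to the reacting atoms, read straight off the drawing: `CC(=O)/[CH:2]=[N+:3](/C)[O-:4].COC[C:9]#[N:8]>>COC[C:9]1=[N:8][C@@H:2](C(C)=O)[N:3](C)[O:4]1`. The step drawn here, read from left to right, is a 1,3-dipolar cycloaddition of a nitrone to a nitrile.

What does the left-hand molecule carry? In `CC(=O)/[CH:2]=[N+:3](/C)[O-:4]` the carbon C2 bears one hydrogen and an acetyl group, whose carbonyl carbon is bonded directly to C2. C2 is double-bonded to N3. N3 carries a methyl group and the formal positive charge, and O4, joined to N3 by a single bond, carries the formal negative charge.

What about the partner? In `COC[C:9]#[N:8]` C9 and N8 share a triple bond. N8 is the terminal atom and has no substituent. C9 bears a methoxymethyl group, attached through its methylene carbon. Neither C9 nor N8 carries a formal charge.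

Which atoms meet? The two ends of the three-atom unit, C2 and O4, meet the two atoms of the triple bond: C2 pairs with N8, and O4 pairs with C9. The C2-N8 bond forms, and the O4-C9 bond forms. In the same step C2-N3 drops to a single bond, and the N8-C9 triple bond becomes a double bond.

What is new in `COC[C:9]1=[N:8][C@@H:2](C(C)=O)[N:3](C)[O:4]1`? A ring of five atoms, closed by those two new bonds. C2 now bears its hydrogen, the acetyl group, N3 and N8, and it is drawn as a stereocentre. C9 bears the methoxymethyl group, O4 and the double bond to N8. N3 keeps its methyl group, and the formal charges on N3 and O4 are gone.

The geometries come from B3LYP-D3(BJ)/def2-SVP; the barriers, electronic energies in the gas phase, count from the separated molecules. The barrier of this step: 11.2 kcal/mol at B3LYP-D3(BJ)/def2-SVP; 13.1 kcal/mol at ωB97M-V/def2-TZVP; the move, +1.9 kcal/mol. Over 51 steps of the class, computed alike, that change has a median of +3.2 kcal/mol; its middle eight tenths run from +1.7 kcal/mol to +4.0 kcal/mol: this step lies inside that span. A next step of this class computed alike: its barrier at B3LYP-D3(BJ)/def2-SVP plus the class's median, give or take 1.5 kcal/mol, is what to expect at ωB97M-V/def2-TZVP: it held in eight of ten or more of these steps. For this step too the sum came within the allowance: 14.4 kcal/mol, 1.3 kcal/mol from its barrier at ωB97M-V/def2-TZVP; taken as it is, the barrier at B3LYP-D3(BJ)/def2-SVP misses that at ωB97M-V/def2-TZVP by 1.9 kcal/mol; this step is one of the 51 steps counted.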